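The question is how high the barrier of the step `C[C@H]1[O:3][C@H:1]2C[C@@:5]12C>>C[C@H]1[O+:3]=[C-:1]C[C@H:5]1C` is, and how far that number differs from one level of theory to another on one set of optimised geometries.

On the left, C1 bears H1, O3, C5 and a ring methylene group. C5 bears a methyl group, that same methylene group, C1 and a ring carbon that carries the second methyl group and is joined to O3. As drawn, the reactant `C[C@H]1[O:3][C@H:1]2C[C@:5]21C` holds a three-membered carbon ring fused along C1-C5 to a four-membered ring that contains O3. On the right, the product `C[C@@H:5]1C[C-:1]=[O+:3][C@@H]1C` has a five-membered ring, made up of O3, C1, the methylene group, C5 and the methyl-bearing ring carbon. The former H1 now stands on C5, which keeps its methyl group. O3 carries a positive formal charge and C1 a negative one, with a double bond drawn between them.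

Reading across the arrow, C5-H1 forms, C1-H1 breaks, C1-C5 breaks and O3-C1 rises to a double bond, all in the same step. At the transition state, three of the four named atoms form a ring, and a bond that changes lies outside it.

The saddle point and the minima on both sides were optimised at B3LYP-D3(BJ)/def2-SVP, and every other level is a single point on those geometries. What does going to each of the other levels do to the barrier? How high is the barrier at each level? What reaction energy belongs to each?

The level is B3LYP-D3(BJ)/def2-SVP in the gas phase and the energies are given in electronic energy, unless something else is named; a barrier is counted from the minimum at the reactant end of the path.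

The first single point keeps the basis set of the geometry. Set against B3LYP-D3(BJ)/def2-SVP, B3LYP/def2-SVP//B3LYP-D3(BJ)/def2-SVP moves the barrier, counted from the minimum at the reactant end of the path, by 0.5 kcal/mol, which counts as about the same, both in electronic energy in the gas phase. Two levels remain, and they share one basis set with each other. Set against B3LYP-D3(BJ)/def2-SVP, M06-2X/def2-TZVP//B3LYP-D3(BJ)/def2-SVP moves the barrier, counted from the minimum at the reactant end of the path, by 0.4 kcal/mol, which counts as about the same, both in electronic energy in the gas phase. Set against B3LYP-D3(BJ)/def2-SVP, ωB97M-V/def2-TZVP//B3LYP-D3(BJ)/def2-SVP lowers the barrier, counted from the minimum at the reactant end of the path, by 1.7 kcal/mol, both in electronic energy in the gas phase.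

Now the barriers themselves, with the geometry's own level in front and the others in the same order. The barrier in electronic energy above the minimum at the reactant end of the path in the gas phase, always with the saddle point and the minima on both sides as optimised at B3LYP-D3(BJ)/def2-SVP, comes to 58.7 kcal/mol at B3LYP-D3(BJ)/def2-SVP, 59.2 kcal/mol at B3LYP/def2-SVP, 59.1 kcal/mol at M06-2X/def2-TZVP and 57.0 kcal/mol at ωB97M-V/def2-TZVP.

The reaction energies come in that order too. The step carries a 9.0 kcal/mol reaction energy in electronic energy between the minima at the two ends of the path at B3LYP-D3(BJ)/def2-SVP in the gas phase. Next stands a 10.1 kcal/mol reaction energy in electronic energy between the minima at the two ends of the path at B3LYP/def2-SVP//B3LYP-D3(BJ)/def2-SVP in the gas phase. Then comes an 11.4 kcal/mol reaction energy in electronic energy between the minima at the two ends of the path at M06-2X/def2-TZVP//B3LYP-D3(BJ)/def2-SVP in the gas phase. The last entry is an 8.2 kcal/mol reaction energy in electronic energy between the minima at the two ends of the path at ωB97M-V/def2-TZVP//B3LYP-D3(BJ)/def2-SVP in the gas phase.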